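`CC(C)C(=O)[N:4]=[S@:3](C)[CH2:8][C:6](C)=[CH2:1]`

A: C1-N4 has to be made and C8-S3 has to be broken. As drawn, the step is `CC(C)C(=O)[N:4]=[S@:3](C)[CH2:8][C:6](C)=[CH2:1]>>CC(C)C(=O)[N:4]([CH2:1][C:6](C)=[CH2:8])[S:3]C`.

B: What does each atom carry on the left?

A: S3 carries a methyl group and C8, and it is doubly bonded to N4. N4 carries the acyl group, a carbonyl carbon with an isopropyl group on it. C8 is a methylene joined to C6, C6 carries a methyl group, and C1 is the terminal methylene, doubly bonded to C6.

B: And on the right?

A: N4 now carries three substituents: C1, S3 and the acyl group. S3 keeps its methyl group and has lost C8. C6 keeps its methyl group as well, and its double bond now runs to C8.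

B: What does the drawing do to the carbons between C1 and C8?

A: C6-C8 rises to a double bond and C1-C6 drops to a single bond, as does S3-N4, in the same step. The chain runs N4, S3, C8, C6, C1, and C1-N4 joins its two ends. As drawn, from left to right, this step is a [2,3] rearrangement of an allyl sulfilimine to an N-allyl sulfenamide.

B: Let us walk along the path. On what terms do we talk?

A: For what comes next, unless the sentence names something else, read every energy as electronic energy at B3LYP-D3(BJ)/def2-SVP in the gas phase and every barrier as measured from the minimum at the reactant end of the path. By bond order is meant the Wiberg bond order in the IAO basis.

B: Take C1 and N4, then C8 and S3: where do they stand partway along?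

A: In the calculation, 50% into the stretch of the path in which the bonds change, the electronic energy at B3LYP-D3(BJ)/def2-SVP in the gas phase stands at 12.5 kcal/mol above the minimum at the reactant end of the path; C1-N4 is 2.37 Å long (bond order 0.23), C8-S3 is 2.47 Å long (0.37).

B: Where does the transition state lie?

A: On the computed path, the transition state is reached at 56% of the stretch of the path in which the bonds change.

B: How high is it?

A: The climb comes out as a 12.7 kcal/mol barrier above the minimum at the reactant end of the path, in electronic energy at B3LYP-D3(BJ)/def2-SVP in the gas phase. Right beside it stands a 24.4 kcal/mol barrier above the minimum at the reactant end of the path, in electronic energy at ωB97M-V/def2-TZVP//B3LYP-D3(BJ)/def2-SVP in the gas phase.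

B: How far have the two bonds gone in bond order at that point?

A: The two forming and breaking bonds have made 46% of their change in bond order at the transition state, on average: by that measure (under 40% early, over 60% late) it is central; where it lies on the way, in per cent of the stretch, is another measure.

B: Do C1-N4 and C8-S3 change together, or one after the other?

A: Along the path C1-N4 lags behind C8-S3.

B: Where does each of them reach the midpoint of its change?

A: C8-S3 reaches half of its change at 44% of the stretch of the path in which the bonds change, and C1-N4 reaches half of its change at 70% of that stretch. The path runs in one stage.

B: What do C1-N4 and C8-S3 look like past the transition state?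

A: Then, 97% into the stretch of the path in which the bonds change, the electronic energy at B3LYP-D3(BJ)/def2-SVP in the gas phase stands at 4.6 kcal/mol below the minimum at the reactant end of the path; C1-N4 is 1.56 Å long (bond order 0.89), C8-S3 is 2.85 Å long (0.04). The path goes on beyond the point at 97% of that stretch: the energy there is still 18.9 kcal/mol above the minimum at the product end of the path. The whole step comes with a reaction energy of -23.5 kcal/mol between the minima at the two ends of the path, in electronic energy at B3LYP-D3(BJ)/def2-SVP in the gas phase. Oxidised sulfur needs a larger basis than def2-SVP. On the same geometries the more reliable ωB97M-V/def2-TZVP gives this step a reaction energy of -15.9 kcal/mol.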